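The reactant `C/[C:3](O[C:1](=O)[CH:9]=O)=[CH:7]/O` is an enol ester. C3 carries a methyl group and the ester oxygen, and it is drawn with a double bond to C7, which bears a hydroxyl group. Across the ester oxygen stands the carbonyl carbon C1, and C1 is bonded to the formyl carbon C9. In the product `C[C:3]1([CH:7](O)[CH:9]=O)O[C:1]1=O` the formyl group is attached to C7, which keeps its hydroxyl group. C1, C3 and the ester oxygen make up a three-membered lactone ring there. Read off the two drawings, C1-C3 forms, C9-C7 forms, C1-C9 breaks, and C3-C7 drops to a single bond. The reacting atoms C1, C3, C7 and C9 close a ring of four atoms at the transition state.

From the structures alone a forecaster worked out a sequence. The forecaster pictured an attack of the enol carbon C7 on the formyl carbon C9 as the opening event, so that C9-C7 would change before C1-C9. The forecaster reasoned that the cleavage of C1-C9 and the closure of C1 onto C3 would come afterwards as a coupled event. The path was therefore expected to cross one transition state but to run in two stages. The forecaster judged the small lactone ring to be much less stable than the open enol ester, and it reasoned that the transition state should therefore come late. For the barrier the forecaster thought of the cost of cutting a carbon-carbon bond at an acyl carbon, and it expected the ring closure to add to that cost.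

Two conventions are needed for what comes next. For the energies, unless something else is named, an energy here is an electronic energy at B3LYP-D3(BJ)/def2-SVP in the gas phase, and a barrier is counted from the minimum at the reactant end of the path. For the bonds, the bond orders are of Wiberg's kind, in the IAO basis.

The path can now be walked from the reactant end. The place to look in the middle of the stretch is the four-atom ring, with the closing lactone bond on one side and the migrating formyl carbon between its old and its new partner on the other: at 50% of the stretch of the path in which the bonds change the electronic energy at B3LYP-D3(BJ)/def2-SVP in the gas phase is 85.2 kcal/mol above the minimum at the reactant end of the path, with C1-C3 at 1.47 Å (bond order 0.85), C9-C7 at 2.38 Å (0.17), C1-C9 at 1.79 Å (0.58). Where does the saddle point lie? In the calculation, the transition state comes at 53% of the stretch of the path in which the bonds change. Its height comes out as a barrier of 85.6 kcal/mol in electronic energy above the minimum at the reactant end of the path at B3LYP-D3(BJ)/def2-SVP in the gas phase. A single-point energy on the same geometry yields a barrier of 86.4 kcal/mol in electronic energy above the minimum at the reactant end of the path at ωB97M-V/def2-TZVP//B3LYP-D3(BJ)/def2-SVP in the gas phase. On that height, the blind forecast of 44.0 kcal/mol for the barrier in electronic energy above the minimum at the reactant end of the path at B3LYP-D3(BJ)/def2-SVP in the gas phase lies 41.6 kcal/mol under the calculated value.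

Beyond the saddle point the thing to watch is again the formyl carbon C9 and its two distances, to C1 and to C7: at 75% of the stretch of the path in which the bonds change the electronic energy at B3LYP-D3(BJ)/def2-SVP in the gas phase is 67.5 kcal/mol above the minimum at the reactant end of the path, with C1-C3 at 1.43 Å (bond order 0.92), C9-C7 at 2.10 Å (0.59), C1-C9 at 2.17 Å (0.12).

What remains is how the bond changes are spread over the stretch. For the lactone bond and the new bond to C7, along the path C1-C3 changes before C9-C7. Along the path C1-C9 lags behind C1-C3. The individual marks are these: C1-C3 is half changed at 27% of the stretch of the path in which the bonds change, C1-C9 is half changed at 55% of that stretch, and C9-C7 is half changed at 68% of that stretch. The forecast that C1 would close onto C3 after the attack of C7, coupled with the cleavage of C1-C9, does not hold: C1-C3 changes first. As to the pair that involves the formyl carbon, the blind forecast that C9-C7 would change before C1-C9 along the path has the numbers leaning against it: they put C1-C9 ahead, though not by enough on every measure for a firm call. The forecast that the path would run in two stages does not hold: the path has a single stage. Concerning the location of the saddle point, the forecast that the transition state would be late does not hold: judged by how far the bond changes have come, the transition state is central.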